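In `N#CC[C:5]#[N+:7][S-:4].C[C:2](C)=[CH:3]c1ncco1>>C[C:2]1(C)[C:5](CC#N)=[N:7][S:4][C@@H:3]1c1ncco1`, two bonds have to be made, C5-C2 and S4-C3, and two others change their drawn order: C5-N7 from triple to double, and C2-C3 from double to single. The step drawn here, read from left to right, is a 1,3-dipolar cycloaddition of a nitrile sulfide to an alkene.

What does the nitrile sulfide bring to these bonds? Its reacting part is a chain of three atoms, C5, N7 and S4. C5 is triply bonded to N7, N7 bears a formal positive charge, and S4 bears a formal negative charge. Beyond this chain, C5 carries one substituent, a methylene group that ends in a cyano group.

What does the alkene bring? Its double bond joins C2 and C3. C2 carries two methyl groups and no hydrogen. C3 carries one hydrogen and an oxazole ring, attached through the ring carbon that stands between the ring's oxygen and nitrogen.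

Which end meets which? As drawn, the carbon end of the nitrile sulfide, C5, is joined to C2, the alkene carbon with the two methyl groups. The sulfur end, S4, is joined to C3, the alkene carbon with the oxazole ring.

What is new in the product? A five-membered ring now contains C2, C3, S4, N7 and C5, and the molecule is drawn with no formal charges. C5 bears the double bond to N7 and the cyanomethyl side chain. C2 bears its two methyl groups between C5 and C3. C3 is a stereocentre, drawn in one configuration, bearing S4, its hydrogen and the oxazole ring.

Electronic energies in the gas phase, barriers from the separated molecules; both levels on geometries from B3LYP-D3(BJ)/def2-SVP. +2.7 kcal/mol: by so much this step's barrier moves from B3LYP-D3(BJ)/def2-SVP, 3.4 kcal/mol, to B3LYP-D3(BJ)/def2-TZVP, 6.1 kcal/mol. The class's own record, 453 steps computed alike: a median move of +3.0 kcal/mol, eight of ten from +2.2 kcal/mol to +4.1 kcal/mol: this step lies inside that span. The barrier at B3LYP-D3(BJ)/def2-SVP with the class's median added came within 1.1 kcal/mol of the barrier at B3LYP-D3(BJ)/def2-TZVP in eight of ten or more of these steps: allow for as much on a next step of the class. For this step too the sum came within the allowance: 6.4 kcal/mol, 0.3 kcal/mol from its barrier at B3LYP-D3(BJ)/def2-TZVP.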